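`C=[C:5]([C:7](N)=[C:9](C)C)[NH:12]C` is the starting structure of the first reaction, and `N[N:3]([CH:11]=O)[C:4](=O)[OH:10]` is that of the second. The first molecule is a conjugated diene built of carbon, nitrogen and hydrogen alone. One of its double bonds runs from a terminal methylene group to C5, the other joins C7 to C9. C5 bears a methylamino group; its nitrogen is N12, which carries one hydrogen and one methyl group. C7 bears a primary amino group, and C9 bears two methyl groups. N12, C5, C7 and C9 stand in a chain of four atoms, with N12 and C9 at its ends.

The second molecule is a hydrazine in which one nitrogen, N3, carries three substituents: the amino group, a formyl group with the carbon C11, and a carboxyl group with the carbon C4. The hydroxyl oxygen of the carboxyl group is O10. C11 and C4 each have a carbonyl oxygen of their own, which takes no part in the changes. Here too the labelled atoms make a chain of four, C11, N3, C4 and O10, with C11 and O10 at its ends.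

The first reaction ends in one molecule, `C=[C:5]1[C-:7](N)[C:9](C)(C)[N@@H+:12]1C`. N12-C9 forms, and the chain becomes a ring. The ring as drawn has four members, three carbons and one nitrogen. C7-C9 drops to a single bond. N12 then has four bonds, to C5, to C9, to its methyl group and to its hydrogen, and it is drawn with a positive charge and as a stereocentre. C7 keeps its amino group and is drawn with a negative charge. The methylene group stays on C5, outside the ring, and the two methyl groups stay on C9. New at the end are the ring and the pair of formal charges.

The second reaction ends in two molecules, `O=[CH:11][OH:10]` and `N[N:3]=[C:4]=O`: formic acid, and an isocyanate that carries the amino group on its nitrogen. C11-O10 forms. N3-C11 breaks, and C4-O10 breaks. N3-C4 rises to a double bond. The hydroxyl group, hydrogen included, passes from C4 to C11, and the formyl group leaves N3. In the calculation the reacting atoms N3, C4, O10 and C11 form a ring of four at the transition state.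

Read side by side, the drawings have several things in common. Each reaction starts from one molecule. In each, the two ends of a four-atom chain are joined, and the new bond links a carbon to a heteroatom that carries a hydrogen and keeps it. The differences are plain too. The ring closure makes one bond and breaks none, and its ring is part of the product. The cleavage makes one bond and breaks two, and its products are open chains. The diene contains no oxygen, while the hydrazine contains three oxygen atoms. Formal charges are drawn only in the product of the ring closure. On the count of molecules and on the part of hydrogen, the second reaction's one reactant molecule ends as two molecules, the first reaction's stays one; in neither is a hydrogen among the atoms whose bonds form or break.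

Next come the barriers. Each barrier is counted from the minimum at the reactant end of the path; all stand at ωB97M-V/def2-TZVP on geometries from B3LYP-D3(BJ)/def2-SVP in the gas phase. Temperature 298.15 K; zero-point and thermal terms from a frequency calculation at B3LYP-D3(BJ)/def2-SVP. For the first reaction, in kcal/mol: 62.9 in electronic energy, 61.4 with zero-point energy, 60.9 as an enthalpy, 62.5 as a free energy (harmonic, 1 atm), 62.2 as a free energy (low modes after Grimme, 1 M). For the second reaction, in kcal/mol: 63.4 in electronic energy, 61.1 with zero-point energy, 61.0 as an enthalpy, 61.4 as a free energy (harmonic, 1 atm), 61.2 as a free energy (low modes after Grimme, 1 M). From 1 atm to 1 M neither free-energy barrier moves: in each reaction one species becomes one saddle point. Apart from the standard state, the last step moves the first reaction's barrier by -0.3 and the second's by -0.2 kcal/mol: the low modes' treatment after Grimme.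

For the ring closure of the diene, -1.5 kcal/mol is the first reaction's zero-point step; the 6,539 reactions in which one molecule stays one have a median of -2.2, with the first tenth at -3.8 and the last at -0.9 kcal/mol: it lies between the two tenths. For the cleavage into formic acid and the isocyanate, among the 518 reactions in which one molecule ends as more, with no hydrogen among the atoms whose bonds form or break, whose changing bonds close a ring of four, the zero-point step has a median of -2.6 and its first and last tenth at -3.6 and -1.6 kcal/mol: the second reaction's, -2.3 kcal/mol, lies between these two tenths. With ring closure and cleavage set next to each other, zero-point energy shifts the second reaction's barrier by -2.3 and the first reaction's by -1.5 kcal/mol; 0.8 kcal/mol lies between the two steps, and the lower one is the second reaction's. In the first reaction the bond N12-C9 forms, and the zero-point energy is told next: above 2,500 cm-1 the first reaction has fourteen modes in the reactant and fourteen at the saddle point, the second four and four; in both the first count equals the number of bonds to hydrogen atoms. For the ring closure and the cleavage in turn, of the two zero-point steps the modes above 2,500 cm-1 give -0.3 in the first reaction and -0.3 kcal/mol in the second, about the same; all other modes together give -1.2 and -2.0 kcal/mol. The cleavage is the reaction that ends in two molecules: as in 62 of 100 pairs of this kind, the reaction whose molecule ends as more has the lower zero-point step. For the closure of the four-membered ring and the cleavage of the hydrazine, in electronic energy and in free energy (low modes after Grimme, 1 M) alike the two barriers lie within 1.0 kcal/mol of each other.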